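One bond has to be made in `C=[C:5](C)/[C:3](N)=[C:2](/N)[C:6](C)=O>>C=[C:5](C)[C:6](C)=O.N[C:2]#[C:3]N`: C6-C5 forms. Two bonds have to be lost: C2-C6 breaks, and C3-C5 breaks. A carbon-carbon bond forms, two carbon-carbon bonds break and a carbon-carbon double bond becomes a triple bond: this pattern the step shares with the other members of its class, steps that start from one molecule, all from a public data set, all recomputed at one level. The sorting looks at the changing bonds and at which of them share an atom, at nothing beyond in the molecule; the members hold up to 10 non-hydrogen atoms.

The reactant is a single open chain built on the double bond C2-C3, and it holds no ring. Each of C2 and C3 carries an amino group. C2 also bears C6, the carbonyl carbon of an acetyl group, which carries a methyl group and the carbonyl oxygen. C3 also bears C5, the inner carbon of an isopropenyl group, which carries a methyl group and a terminal methylene group joined to it by a double bond. As drawn, C5 and C6 stand on the same side of C2-C3, and the two amino groups stand on the other side. C5 and C6 are the two ends of the four-carbon stretch C5, C3, C2, C6, and the drawing of the reactant has no bond between them. At the saddle point the reacting atoms C2, C3, C5 and C6 form a ring of four atoms. Two molecules are the products. What is new in the first is the bond C6-C5: a ketone whose carbonyl carbon C6 is bonded directly to the alkene carbon C5. In the second, C2-C3 is a triple bond, with an amino group as the one substituent on each of C2 and C3.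

Measured from the minimum at the reactant end of the path, the two barriers share one level, B3LYP-D3(BJ)/def2-SVP in the gas phase, which also gave geometries and harmonic frequencies; in this class one molecule passes through the saddle point. The energy that vibrations keep at absolute zero, the zero-point energy, differs between starting point and saddle point: that difference is added to the electronic barrier. This step's barrier goes from 92.9 kcal/mol in electronic energy to 89.8 kcal/mol with zero-point energy: by -3.1 kcal/mol. Over 52 counted steps of the class: a median correction of -3.4 kcal/mol, -3.9 kcal/mol to -2.8 kcal/mol for four in five; this step's correction lies inside that range. An estimate for a further step of the class: its electronic barrier with 3.4 kcal/mol taken off, give or take 0.6 kcal/mol; at least four counted steps in five bear that out. Applied here the rule yields 89.5 kcal/mol, the calculation 89.8 kcal/mol; that leaves 0.3 kcal/mol, which is inside the margin.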